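`C/[C:5]([CH3:8])=[CH:7]/[CH:2]=[N:4]/c1ccco1`

Let us read this one together, starting from the drawing. Which groups sit on the reacting atoms? N4 is an imine nitrogen, and it carries a furan ring through the ring carbon next to the ring oxygen. N4 is doubly bonded to C2, and C2 bears one hydrogen and is joined to C7. C7 also bears one hydrogen and is doubly bonded to C5. C5 carries two methyl groups, and one of them is C8, with H8 among its three hydrogens. Here is the reaction as drawn: `C/[C:5]([CH3:8])=[CH:7]/[CH:2]=[N:4]/c1ccco1>>C[C:5](=[CH2:8])/[CH:7]=[CH:2]\[NH:4]c1ccco1`.

Now set the two sides against each other. What has changed? On the left H8 sits on C8, and on the right it sits on N4. You can therefore name one bond that forms, H8-N4, and one that breaks, H8-C8. C8 stands on the right as a methylene end, and C5 still has its other methyl group. Along the chain, C8-C5 rises to a double bond and C7-C2 rises to a double bond. C5-C7 drops to a single bond, and C2-N4 drops to a single bond. What about the furan ring? You will find it drawn alike on both sides, still attached to N4.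

As drawn, from left to right, this step is a [1,5] sigmatropic shift of hydrogen from a methyl group, cis to the imine carbon and facing the lone pair of nitrogen, to the nitrogen of a 1-azadiene, giving a dienamine.

Two conventions come next, and you need both for the path. For the energies, here the level is B3LYP-D3(BJ)/def2-SVP in the gas phase, energies are told in electronic energy and a barrier is measured from the minimum at the reactant end of the path, save where something else is named. The bond orders are of Wiberg's kind, in the IAO basis and the charges are IAO charges.

Keep your eye on H8 and its two neighbours, C8 and N4. 26% into the stretch of the path in which the bonds change, the electronic energy at B3LYP-D3(BJ)/def2-SVP in the gas phase stands at 18.3 kcal/mol above the minimum at the reactant end of the path; H8-N4 is 1.61 Å long (bond order 0.15), H8-C8 is 1.15 Å long (0.76).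

Where does the transition state lie? The transition state lies at 44% of the stretch of the path in which the bonds change.

And how high is it? The calculation puts the climb at a barrier of 28.2 kcal/mol at B3LYP-D3(BJ)/def2-SVP in the gas phase, in electronic energy, above the minimum at the reactant end of the path, and right beside it stands a barrier of 30.7 kcal/mol at ωB97M-V/def2-TZVP//B3LYP-D3(BJ)/def2-SVP in the gas phase, in electronic energy, above the minimum at the reactant end of the path.

How far through their change do H8-C8 and H8-N4 stand at that saddle point? At the transition state the two forming and breaking bonds stand, on average, at 54% of their change in bond order; under 40% counts as early and over 60% as late, so it is central; the per cent of the stretch measures something else, the place on the way.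

Note also the shape of the profile: the path has a single stage.

Now look once more at H8 and its distances to N4 and C8. 77% into the stretch of the path in which the bonds change, the electronic energy at B3LYP-D3(BJ)/def2-SVP in the gas phase stands at 17.6 kcal/mol above the minimum at the reactant end of the path; H8-N4 is 1.03 Å long (bond order 0.78), H8-C8 is 1.82 Å long (0.08). The point at 77% of that stretch is not the path's end: its energy stands 10.4 kcal/mol above the minimum at the product end of the path. The step has a 7.2 kcal/mol reaction energy at B3LYP-D3(BJ)/def2-SVP in the gas phase, in electronic energy, between the minima at the two ends of the path.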